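Which number do people mean when they quote "the barrier" for this step?

Let us take it slowly and start with the bonds, which stand in the labelled reaction `C[C@@H:6]1[C:1](c2ccoc2)=[CH:2][CH2:3][S:7]1(=O)=O>>C/[CH:6]=[C:1](/c1ccoc1)[CH:2]=[CH2:3].O=[S:7]=O`. C6-S7 and C3-S7 break. C6-C1 rises to a double bond, C2-C3 rises to a double bond, and C1-C2 drops to a single bond. C6 carries a methyl group and C1 carries a furan ring. As drawn, from left to right, this step is a cheletropic loss of sulfur dioxide from a 3-sulfolene to a diene.

All of these changes pass through one saddle point, and your question is really three questions. Which kind of energy do we quote? Counted from which structure? With which level of theory? A height needs a convention before it can be named. Throughout, barriers are counted from the reactant at its lowest located minimum; unless something else is named they are given in electronic energy, in the gas phase, at ωB97M-V/def2-TZVP//B3LYP-D3(BJ)/def2-SVP. On that convention the calculation arrives at a barrier in electronic energy above the reactant at its lowest located minimum at ωB97M-V/def2-TZVP//B3LYP-D3(BJ)/def2-SVP in the gas phase that comes to 38.5 kcal/mol.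

Keep the structures and change the kind of energy. The next rung brings in the zero-point energy, and the step then shows a barrier in electronic energy with zero-point energy above the reactant at its lowest located minimum at ωB97M-V/def2-TZVP//B3LYP-D3(BJ)/def2-SVP in the gas phase that comes to 36.5 kcal/mol. Enthalpy comes next, with a barrier in enthalpy above the reactant at its lowest located minimum at ωB97M-V/def2-TZVP//B3LYP-D3(BJ)/def2-SVP in the gas phase that comes to 36.8 kcal/mol.

The rung after that is the activation quantity that enters a rate, the difference between the saddle point and the starting minimum once thermal motion and the spread over states are counted in. In its harmonic form, this step has a barrier in free energy (harmonic, 1 atm) above the reactant at its lowest located minimum at ωB97M-V/def2-TZVP//B3LYP-D3(BJ)/def2-SVP in the gas phase that comes to 35.9 kcal/mol. With the low modes treated separately, the step has a barrier in free energy (low modes after Grimme, 1 atm) above the reactant at its lowest located minimum at ωB97M-V/def2-TZVP//B3LYP-D3(BJ)/def2-SVP in the gas phase that comes to 36.0 kcal/mol. The standard state is the last thing on this ladder: the harmonic form gives a barrier in free energy (harmonic, 1 M) above the reactant at its lowest located minimum at ωB97M-V/def2-TZVP//B3LYP-D3(BJ)/def2-SVP in the gas phase that comes to 35.9 kcal/mol, and the treatment of low modes gives a barrier in free energy (low modes after Grimme, 1 M) above the reactant at its lowest located minimum at ωB97M-V/def2-TZVP//B3LYP-D3(BJ)/def2-SVP in the gas phase that comes to 36.0 kcal/mol.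

The same ladder can be read as shifts at the level of the geometry. There, going from electronic energy to electronic energy with zero-point energy at B3LYP-D3(BJ)/def2-SVP in the gas phase lowers the barrier, counted from the reactant at its lowest located minimum, by 2.0 kcal/mol. On the next rung, going from electronic energy to enthalpy at B3LYP-D3(BJ)/def2-SVP in the gas phase lowers the barrier, counted from the reactant at its lowest located minimum, by 1.7 kcal/mol. For the free energy, going from electronic energy to free energy (harmonic, 1 atm) at B3LYP-D3(BJ)/def2-SVP in the gas phase lowers the barrier, counted from the reactant at its lowest located minimum, by 2.6 kcal/mol.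

Now hold the kind of energy and the geometries still, and vary the level alone. Side by side, on the geometries optimised at B3LYP-D3(BJ)/def2-SVP, the saddle point's and those of the minima on both sides, the barrier in electronic energy above the reactant at its lowest located minimum in the gas phase comes to 23.5 kcal/mol at B3LYP-D3(BJ)/def2-SVP, 28.4 kcal/mol at B3LYP-D3(BJ)/def2-TZVP, 31.2 kcal/mol at PBE0-D3(BJ)/def2-SVP and 38.5 kcal/mol at ωB97M-V/def2-TZVP. Measured against the level of the geometry, going from B3LYP-D3(BJ)/def2-SVP to B3LYP-D3(BJ)/def2-TZVP//B3LYP-D3(BJ)/def2-SVP, in electronic energy in the gas phase, raises the barrier, counted from the reactant at its lowest located minimum, by 4.9 kcal/mol. On the same reference, going from B3LYP-D3(BJ)/def2-SVP to PBE0-D3(BJ)/def2-SVP//B3LYP-D3(BJ)/def2-SVP, in electronic energy in the gas phase, raises the barrier, counted from the reactant at its lowest located minimum, by 7.7 kcal/mol.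

That leaves the far end of the path, where the diene and sulfur dioxide stand apart.

The step shows a reaction energy in electronic energy between the minima at the two ends of the path at B3LYP-D3(BJ)/def2-SVP in the gas phase that comes to 3.3 kcal/mol.

The path has a reaction energy in electronic energy between the minima at the two ends of the path at ωB97M-V/def2-TZVP//B3LYP-D3(BJ)/def2-SVP in the gas phase that comes to 15.5 kcal/mol.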